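On the left of `CC[C:9](=[O:6])/[C:5](Br)=[C:1](/C)[O:2][SiH3:8]>>CC/[C:9]([O:6][SiH3:8])=[C:5](\Br)[C:1](C)=[O:2]`, C1 carries a methyl group and the oxygen O2, and O2 carries the silyl group. C5 carries the bromine, and C9 carries an ethyl group and the carbonyl oxygen O6. The right side keeps the bromine on C5, while the silyl group now sits on O6.

As drawn, from left to right, this step is a 1,5-shift of a silyl group between the two oxygens of a silyl enol ether of a 1,3-dicarbonyl compound.

The O6-Si8 bond forms and the O2-Si8 bond breaks. Along the chain, C9-C5 rises to a double bond and C5-C1 drops to a single bond. At the two oxygens, C1-O2 rises to a double bond and O6-C9 drops to a single bond.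

From these structures, one would expect silicon to pass between the two oxygens through a cyclic arrangement. The forecaster pictured silicon bound to both oxygens at once. It reasoned that silicon should tolerate such a crowd of five bonds well. It expected a small silyl group with only hydrogens on silicon to reach this bridge easily. The forecaster assumed that the bromine on C5 would stay a spectator. For the balance of the step, the forecaster reasoned that the two sides should be near-twins. It expected an ethyl group to steady an enol ether double bond a little more than a methyl group, so the product should come out marginally ahead.

Now for the height of the climb. Unless something else is named, an energy here is an electronic energy at ωB97M-V/def2-TZVP on geometries from B3LYP-D3(BJ)/def2-SVP in the gas phase, and a barrier is counted from the reactant at its lowest located minimum. The calculation finds a barrier of 4.9 kcal/mol in electronic energy above the reactant at its lowest located minimum at ωB97M-V/def2-TZVP//B3LYP-D3(BJ)/def2-SVP in the gas phase. The blind forecast of 16.0 kcal/mol for the barrier in electronic energy above the reactant at its lowest located minimum at ωB97M-V/def2-TZVP//B3LYP-D3(BJ)/def2-SVP in the gas phase was 11.1 kcal/mol too high.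

That figure is the bare electronic energy. Zero-point energy is the vibrational energy that a molecule keeps even at absolute zero. With that term included, the count stands at a barrier of 4.8 kcal/mol in electronic energy with zero-point energy above the reactant at its lowest located minimum at ωB97M-V/def2-TZVP//B3LYP-D3(BJ)/def2-SVP in the gas phase. Enthalpy comes next, with a barrier of 4.3 kcal/mol in enthalpy above the reactant at its lowest located minimum at ωB97M-V/def2-TZVP//B3LYP-D3(BJ)/def2-SVP in the gas phase. The step to free energy brings a barrier of 5.6 kcal/mol in free energy (harmonic, 1 atm) above the reactant at its lowest located minimum at ωB97M-V/def2-TZVP//B3LYP-D3(BJ)/def2-SVP in the gas phase. A separate treatment of the low modes yields a barrier of 5.3 kcal/mol in free energy (low modes after Grimme, 1 atm) above the reactant at its lowest located minimum at ωB97M-V/def2-TZVP//B3LYP-D3(BJ)/def2-SVP in the gas phase. The final change concerns the standard state, and there the harmonic count stands at a barrier of 5.6 kcal/mol in free energy (harmonic, 1 M) above the reactant at its lowest located minimum at ωB97M-V/def2-TZVP//B3LYP-D3(BJ)/def2-SVP in the gas phase. The low-mode count beside it is a barrier of 5.3 kcal/mol in free energy (low modes after Grimme, 1 M) above the reactant at its lowest located minimum at ωB97M-V/def2-TZVP//B3LYP-D3(BJ)/def2-SVP in the gas phase.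

There remains the starting point of the count. Taken from the end of the path itself, the climb comes to a barrier of 4.9 kcal/mol in electronic energy above the minimum at the reactant end of the path at ωB97M-V/def2-TZVP//B3LYP-D3(BJ)/def2-SVP in the gas phase.

That leaves where the step leads. The path ends with a 0.6 kcal/mol reaction energy in electronic energy between the minima at the two ends of the path at ωB97M-V/def2-TZVP//B3LYP-D3(BJ)/def2-SVP in the gas phase. The geometry method gives a 0.6 kcal/mol reaction energy in electronic energy between the minima at the two ends of the path at B3LYP-D3(BJ)/def2-SVP in the gas phase. The relaxed molecules show a 0.2 kcal/mol reaction energy in electronic energy between the separate, relaxed molecules of the two sides at ωB97M-V/def2-TZVP//B3LYP-D3(BJ)/def2-SVP in the gas phase. The blind forecast of -0.5 kcal/mol for the reaction energy in electronic energy between the separate, relaxed molecules of the two sides at ωB97M-V/def2-TZVP//B3LYP-D3(BJ)/def2-SVP in the gas phase was 0.7 kcal/mol too low, which counts as a hit.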